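`c1ccc(-c2c[cH:6][cH:3][cH:10][c:9]2[O:5][CH2:4][CH:7]=[CH2:11])nc1`

Student: What happens to this allyl aryl ether, and how high is the barrier?

Tutor: Start with the groups on the reacting atoms. O5 sits on the ring carbon C9 and carries the allyl chain: C4 is the methylene next to oxygen, C7 is the middle carbon, and C11 is the terminal methylene, with a double bond between C7 and C11. One ring neighbour of C9 carries a pyridyl ring, attached through the carbon next to its nitrogen. The other ring neighbour, C10, carries only a hydrogen.

The step as drawn runs `c1ccc(-c2c[cH:6][cH:3][cH:10][c:9]2[O:5][CH2:4][CH:7]=[CH2:11])nc1>>C1=C(c2ccccn2)[C:9](=[O:5])[C@H:10]([CH2:11][CH:7]=[CH2:4])[CH:3]=[CH:6]1`. One bond forms, C10-C11, and one breaks, O5-C4. C9-O5 rises to a double bond, and so does C4-C7, while C7-C11 drops to a single bond. In the ring, C10-C9 and C10-C3 drop to single bonds and C3-C6 rises to a double bond. C10 now carries a hydrogen and the allyl chain, joined through C11. The step drawn here, read from left to right, is a Claisen-type [3,3]-sigmatropic rearrangement of an allyl vinyl or allyl aryl ether, sulfide or amine.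

From the structures, the forecaster reasoned that the benzene ring would give up its aromatic character at the transition state, so the step should cost more than one with no such ring. It reasoned that O5-C4 would be the weak bond and that C10 would resist its change until late. O5-C4 should therefore change before C10-C11. The forecaster judged that the transition state would be central. The forecaster pictured a single saddle with no intermediate, which would mean one stage.

Now to the calculation. For the energies, unless the sentence names something else, read every energy as electronic energy at B3LYP-D3(BJ)/def2-SVP in the gas phase and every barrier as measured from the minimum at the reactant end of the path. For the bonds, by bond order is meant the Wiberg bond order in the IAO basis.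

Look at the distances C10-C11 and O5-C4: the point at 1% of the stretch of the path in which the bonds change has an electronic energy at B3LYP-D3(BJ)/def2-SVP in the gas phase of 9.4 kcal/mol above the minimum at the reactant end of the path, with 2.64 Å for C10-C11 (bond order 0.04), 1.51 Å for O5-C4 (0.87).

Where does the transition state lie? 52% of the stretch of the path in which the bonds change lies before the transition state. The blind forecast that the transition state would be central holds: judged by how far the bond changes have come at the transition state, 53% on average (under 40% early, over 60% late), the transition state is central; the per cent of the stretch says where it lies on the way, which is another measure.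

Now C10-C11 and O5-C4 again: the point at 51% of the stretch of the path in which the bonds change has an electronic energy at B3LYP-D3(BJ)/def2-SVP in the gas phase of 29.2 kcal/mol above the minimum at the reactant end of the path, with 2.25 Å for C10-C11 (bond order 0.33), 2.13 Å for O5-C4 (0.29). The path goes on beyond the point at 51% of that stretch: the energy there is still 21.5 kcal/mol above the minimum at the product end of the path. The step comes with a 7.7 kcal/mol reaction energy in electronic energy between the minima at the two ends of the path at B3LYP-D3(BJ)/def2-SVP in the gas phase.

Do C10-C11 and O5-C4 change together or one after the other? The blind forecast that O5-C4 would change before C10-C11 along the path holds: along the path C10-C11 lags behind O5-C4. O5-C4 is half changed at 37% of the stretch of the path in which the bonds change, and C10-C11 is half changed at 62% of that stretch. O5-C4 is further along than C10-C11 at the transition state.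

How many stages does the path have? The blind forecast that the path would run in one stage holds: the path has a single stage.

How high is the barrier you asked about? The calculation has a 37.2 kcal/mol barrier in electronic energy above the minimum at the reactant end of the path at ωB97M-V/def2-TZVP//B3LYP-D3(BJ)/def2-SVP in the gas phase. Beside it stands a 29.2 kcal/mol barrier in electronic energy above the minimum at the reactant end of the path at B3LYP-D3(BJ)/def2-SVP in the gas phase. The blind forecast of 33.0 kcal/mol for the barrier in electronic energy above the minimum at the reactant end of the path at B3LYP-D3(BJ)/def2-SVP in the gas phase proved 3.8 kcal/mol too high.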